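In `C[N-:1][N+:8]#[C:6]C(F)(F)F.C[C:9]#[C:2]C=O>>C[n:1]1[n:8][c:6](C(F)(F)F)[c:2](C=O)[c:9]1C`, the bonds to be made are C6-C2 and N1-C9, and what has to be given up is the triple bonding in C6-N8 and in C2-C9, each of which remains in the product as a ring bond. As drawn, from left to right, this step is a 1,3-dipolar cycloaddition of a nitrile imine to an alkyne. The nitrile imine carries a methyl group on N1, which bears the formal negative charge; N8 bears the formal positive charge and is triply bonded to C6, and C6 carries the trifluoromethyl group. The alkyne is a four-carbon chain, with a methyl group on C9 and a formyl group on C2. The new bonds close a five-membered ring of N1, N8, C6, C2 and C9, with the two nitrogen atoms side by side and the formal charges of N1 and N8 gone. In that ring N1 and C9 each bear a methyl group, C6 the trifluoromethyl group and C2 the formyl group. The geometries come from B3LYP-D3(BJ)/def2-SVP; the barriers, electronic energies in the gas phase, count from the complex of the two partners. This step's barrier reads 11.9 kcal/mol at B3LYP-D3(BJ)/def2-SVP and 13.6 kcal/mol at ωB97M-V/def2-TZVP, a move by +1.7 kcal/mol. The 121 steps of its class computed alike show +1.7 kcal/mol in the median for that change, eight of ten between +0.7 kcal/mol and +2.5 kcal/mol: this step lies inside that span. On a next step computed alike the B3LYP-D3(BJ)/def2-SVP barrier and the class's median together estimate the barrier that ωB97M-V/def2-TZVP would give, allowance 1.0 kcal/mol: for eight of ten or more of the counted steps the allowance was enough. By themselves this step's two barriers differ by 1.7 kcal/mol; the median puts the sum at 13.6 kcal/mol, a distance of 0.0 kcal/mol: within the allowance. This step is itself among the 121 steps counted.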